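`n1[c:3]([cH:2]ccc1)[C@@H:8]1[CH2:1][N:5](c2cc(OC)c(OC)cc2)[CH2:6][CH2:9][C@@H:4]1[NH2:7]`

I start with the part that moves: the ring path C6-C9-C4-C8-C1-N5. Here is the whole molecule.

`n1[c:3]([cH:2]ccc1)[C@@H:8]1[CH2:1][N:5](c2cc(OC)c(OC)cc2)[CH2:6][CH2:9][C@@H:4]1[NH2:7]`

I walk the ring atom by atom. N5 joins C1 and C6, and it carries the dimethoxyphenyl group. C8 carries a pyridine ring through C3. C4 carries the amine, N7. The amine and the pyridine ring sit on neighbouring ring atoms. The methoxy groups stand side by side on the benzene ring, away from the motion. The motion is a piperidine ring moving out of its chair. In the chair, N7 on C4 is equatorial and C3 on C8 is axial. A chair with an axial group need not be the lower of the ring's two chairs. The neural network potential OrbMol v2 provided both energies and geometries.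

The forecaster saw only the drawing and the motion. It took N5 as partly flattened by conjugation with the aromatic ring, and it judged that this softened the torsions around that atom and trimmed the cost of distortion. It read the pyridyl group on C8 as axial, strained by contact with an axial hydrogen, and reasoned that a twist form would let that group swing outward to a pseudo-equatorial place. It then saw the equatorial amine N7 gauche to the pyridyl group, able to donate a weak hydrogen bond to the pyridine nitrogen and stabilise the start. It judged that the twist form could keep this contact only if the torsion about C4-C8 stayed modest, and that any loss would offset part of the strain relief. It placed the barrier at the half-chair-like eclipsing of ring bonds, trimmed by the softness near N5 and the relief at C8. It also put the final form above the start, by less than an ordinary ring of this size would need.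

Now I open the calculation. I follow the ring along the path. The two minima are a chair and a boat-like form. C8-C3 turns as well on the way. The ring's puckering amplitude goes from 0.59 Å in the chair to 0.58 Å at the transition state and to 0.73 Å in the boat-like form. The potential was trained to match ωB97M-V in def2-TZVPD. I turn to the energies. Energies are gas-phase electronic energy, counted from the first minimum. The path holds a climb of 9.5 kcal/mol to the saddle point. One initial conformer stands behind the barrier. I hold the forecast against that number. The guess for the barrier, 9.0 kcal/mol, proved 0.5 kcal/mol too low. Then I look at the end of the path. Counted from the start, the final form is 6.0 kcal/mol higher. I also read off a barrier of 3.5 kcal/mol for the way back. On the end minus the start the forecaster offered 4.0 kcal/mol, which is 2.0 kcal/mol too low. I mark where the path stops. The inverted chair lies beyond this step and was not calculated.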